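Groups first, from `C[N:7]=[N+:5]=[N-:8].CC(C)/[CH:2]=[CH:4]\C>>CC(C)[C@H:2]1[N:8]=[N:5][N:7](C)[C@H:4]1C`. A methyl group sits on N7 of the azide, N5 is the central nitrogen, and N8 is the free terminal nitrogen. The alkene carries an isopropyl group on C2 and a methyl group on C4, drawn cis, with only hydrogen as the other substituent on each carbon. N7-C4 and N8-C2 form, and a ring of five atoms closes through N5.

As drawn, from left to right, this step is a 1,3-dipolar cycloaddition of an azide to an alkene.

From the structures alone, the forecaster reasoned that alkyl groups would help the main orbital interaction only weakly. It reasoned that no push-pull polarization would lower the climb here. It also judged that the cis isopropyl and methyl groups would obstruct the approach of the azide. The azide should have to bend at N5, and that bending should cost distortion energy. The forecaster expected a slow step from all of this.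

For the reaction energy, the forecaster reasoned that two pi bonds would be traded for two new carbon-nitrogen sigma bonds, so the balance should be clearly negative. It expected the nitrogen-nitrogen double bond left in the ring to offset part of what the azide gives up.

Time for energies. The level is ωB97M-V/def2-TZVP//B3LYP-D3(BJ)/def2-SVP in the gas phase, the energies are given in electronic energy and a barrier is counted from the separated molecules, unless something else is named.

The calculation gives a barrier of 21.2 kcal/mol above the separated molecules, in electronic energy at ωB97M-V/def2-TZVP//B3LYP-D3(BJ)/def2-SVP in the gas phase. The blind forecast of 23.0 kcal/mol for the barrier in electronic energy above the separated molecules at ωB97M-V/def2-TZVP//B3LYP-D3(BJ)/def2-SVP in the gas phase proved 1.8 kcal/mol too high, which counts as a hit.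

Next, the kinds of energy for this one saddle point. Zero-point energy is the vibrational energy that a molecule keeps even at absolute zero. With that term included, the climb comes out as a barrier of 22.5 kcal/mol above the separated molecules, in electronic energy with zero-point energy at ωB97M-V/def2-TZVP//B3LYP-D3(BJ)/def2-SVP in the gas phase. Enthalpy brings a barrier of 21.7 kcal/mol above the separated molecules, in enthalpy at ωB97M-V/def2-TZVP//B3LYP-D3(BJ)/def2-SVP in the gas phase. Free energy brings a barrier of 35.6 kcal/mol above the separated molecules, in free energy (harmonic, 1 atm) at ωB97M-V/def2-TZVP//B3LYP-D3(BJ)/def2-SVP in the gas phase. Treating the low modes separately gives a barrier of 35.8 kcal/mol above the separated molecules, in free energy (low modes after Grimme, 1 atm) at ωB97M-V/def2-TZVP//B3LYP-D3(BJ)/def2-SVP in the gas phase. Changing the standard state gives a barrier of 33.7 kcal/mol above the separated molecules, in free energy (harmonic, 1 M) at ωB97M-V/def2-TZVP//B3LYP-D3(BJ)/def2-SVP in the gas phase. With both changes in place, the calculation has a barrier of 33.9 kcal/mol above the separated molecules, in free energy (low modes after Grimme, 1 M) at ωB97M-V/def2-TZVP//B3LYP-D3(BJ)/def2-SVP in the gas phase.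

On to the level of theory: level after level on the same structures (the saddle point and the minima on both sides, from B3LYP-D3(BJ)/def2-SVP), the barrier in electronic energy above the separated molecules in the gas phase reads 14.9 kcal/mol at B3LYP-D3(BJ)/def2-SVP, 19.8 kcal/mol at M06-2X/6-311+G(d,p), 18.7 kcal/mol at PBE0-D3(BJ)/def2-TZVP and 21.2 kcal/mol at ωB97M-V/def2-TZVP. Taking the functionals one at a time, set against B3LYP-D3(BJ)/def2-SVP, M06-2X/6-311+G(d,p)//B3LYP-D3(BJ)/def2-SVP raises the barrier, counted from the separated molecules, by 4.9 kcal/mol; both barriers are in electronic energy in the gas phase. Next to that, set against B3LYP-D3(BJ)/def2-SVP, PBE0-D3(BJ)/def2-TZVP//B3LYP-D3(BJ)/def2-SVP raises the barrier, counted from the separated molecules, by 3.8 kcal/mol; both barriers are in electronic energy in the gas phase.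

Solvent shifts come last. The barrier, counted from the separated molecules, rises by 1.4 kcal/mol on the way from the gas phase into a conductor-like polarizable continuum model of acetonitrile, at B3LYP-D3(BJ)/def2-SVP, in electronic energy. With the other model of that solvent, the barrier, counted from the separated molecules, moves by 0.2 kcal/mol on the way from the gas phase into the SMD (solvation model based on density) continuum model of acetonitrile, at B3LYP-D3(BJ)/def2-SVP, in electronic energy: the two values count as about the same. Then the second solvent: the barrier, counted from the separated molecules, moves by 0.8 kcal/mol on the way from the gas phase into a conductor-like polarizable continuum model of toluene, at B3LYP-D3(BJ)/def2-SVP, in electronic energy: the two values count as about the same. And with its second model, the barrier, counted from the separated molecules, moves by 0.3 kcal/mol on the way from the gas phase into the SMD (solvation model based on density) continuum model of toluene, at B3LYP-D3(BJ)/def2-SVP, in electronic energy: the two values count as about the same.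

Now the end of the step. The path has a -29.2 kcal/mol reaction energy between the minima at the two ends of the path, in electronic energy at ωB97M-V/def2-TZVP//B3LYP-D3(BJ)/def2-SVP in the gas phase. The geometry level has a -24.4 kcal/mol reaction energy between the minima at the two ends of the path, in electronic energy at B3LYP-D3(BJ)/def2-SVP in the gas phase. The two sides have a -33.0 kcal/mol reaction energy between the separate, relaxed molecules of the two sides, in electronic energy at ωB97M-V/def2-TZVP//B3LYP-D3(BJ)/def2-SVP in the gas phase. The blind forecast of -31.0 kcal/mol for the reaction energy in electronic energy between the separate, relaxed molecules of the two sides at ωB97M-V/def2-TZVP//B3LYP-D3(BJ)/def2-SVP in the gas phase proved 2.0 kcal/mol too high, which counts as a hit.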